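`N#CC[N:4]=[N+:6]=[N-:3].C[C:2]#[C:8]C=O`

Two bonds have to be made here: N4-C8 forms and N3-C2 forms. No bond is broken outright. The starting materials are the azide `N#CCN=[N+]=[N-]` and the alkyne `CC#CC=O`; with labels they read `N#CC[N:4]=[N+:6]=[N-:3]` and `C[C:2]#[C:8]C=O`. N4 is the azide nitrogen that carries the cyanomethyl group, N3 is the terminal nitrogen, and N6 sits between them. On the alkyne, C2 bears the methyl group and C8 bears the aldehyde group. The substituted nitrogen is therefore joined to the aldehyde-bearing carbon, and the terminal nitrogen to the methyl-bearing carbon. The product `Cc1nnn(CC#N)c1C=O` is a five-membered ring made of three nitrogens and two carbons, with the cyanomethyl group and the aldehyde group on neighbouring ring atoms.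

The saddle point and the minima on both sides of it were optimised at B3LYP-D3(BJ)/def2-SVP in the gas phase. All other levels are single points on those structures. What does a synthetic chemist want from this? How high is the barrier, and how does the number differ once the level is exchanged for another?

One convention comes before any energy: barriers are counted from the separated molecules; unless something else is named they are given in electronic energy, in the gas phase, at B3LYP-D3(BJ)/def2-SVP.

Now the shifts, level by level. For the other hybrid with the same basis set, in electronic energy in the gas phase, the change from B3LYP-D3(BJ)/def2-SVP to PBE0-D3(BJ)/def2-SVP//B3LYP-D3(BJ)/def2-SVP moves the barrier, counted from the separated molecules, by 0.0 kcal/mol, which counts as about the same. Next in line is a range-separated level: in electronic energy in the gas phase, the change from B3LYP-D3(BJ)/def2-SVP to ωB97X-D/def2-SVP//B3LYP-D3(BJ)/def2-SVP raises the barrier, counted from the separated molecules, by 4.4 kcal/mol. Then comes the level with the triple-zeta basis set: in electronic energy in the gas phase, the change from B3LYP-D3(BJ)/def2-SVP to ωB97M-V/def2-TZVP//B3LYP-D3(BJ)/def2-SVP raises the barrier, counted from the separated molecules, by 6.7 kcal/mol.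

With the shifts told, the barriers themselves can be set side by side: keeping the structures of the saddle point and of the minima on both sides as B3LYP-D3(BJ)/def2-SVP gave them, the barrier in electronic energy above the separated molecules in the gas phase is 8.6 kcal/mol at B3LYP-D3(BJ)/def2-SVP, 8.7 kcal/mol at PBE0-D3(BJ)/def2-SVP, 15.3 kcal/mol at ωB97M-V/def2-TZVP and 13.1 kcal/mol at ωB97X-D/def2-SVP.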